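As drawn in `C/[C:5](=[N:8]\O)[C:7](=[O:4])[NH2:9]>>C[C:5]([N:8](O)[NH2:9])=[C:7]=[O:4]`, C5 carries a methyl group and is bonded on one side to the oxime nitrogen N8, which bears a hydroxy group, and on the other to the amide carbon C7, which bears the carbonyl oxygen O4 and the amino nitrogen N9. Sorted by what happens to the bonds, this step stands with steps that start from one molecule, from a public data set, recomputed at one level, in which likewise a nitrogen-nitrogen bond forms, a carbon-nitrogen bond breaks, a carbon-carbon single bond becomes a double bond and a carbon-nitrogen double bond becomes a single bond. In the steps of one class the same bonds change and the same ones share an atom; the members have at most 9 non-hydrogen atoms. The reactant `C/[C:5](=[N:8]\O)[C:7]([NH2:9])=[O:4]` is a primary amide whose carbon next to the carbonyl, C5, is also the oxime carbon. N9 carries two hydrogens, N8 is joined to its oxygen by a single bond and to C5 by a double bond, and C7 and C5 lie between N9 and N8 along the chain. Neither structure carries a formal charge. In the step, C7-N9 breaks and N9-N8 forms, so the amino group ends on N8. C5-N8 drops to a single bond, and C7-C5 rises to a double bond. At the saddle point, four of the five labelled atoms form a ring, and the fifth lies outside it. The product `C[C:5](=[C:7]=[O:4])[N:8]([NH2:9])O` is a ketene in which C7 now bears C5 and O4 alone, C5 bears the methyl group and N8, and N8 bears the hydroxy group and the amino nitrogen N9. One level throughout, B3LYP-D3(BJ)/def2-SVP, gas phase, geometries and harmonic frequencies included; in this class one molecule passes through the saddle point; each barrier is taken from the minimum at the reactant end of the path. No vibration is ever at rest; what all of them keep at absolute zero is the zero-point energy, and its change enters the barrier. For this step the calculation gives 84.0 kcal/mol in electronic energy and 82.3 kcal/mol with zero-point energy: its correction is -1.7 kcal/mol. In the 56 steps counted for this class the median correction is -2.1 kcal/mol, four in five from -2.8 kcal/mol to -1.5 kcal/mol; this step's correction lies inside that range. The rule to carry over: electronic barrier less 2.1 kcal/mol gives the barrier with zero-point energy, within 0.7 kcal/mol for at least four in five counted steps. On this step the rule predicts 81.9 kcal/mol, the calculation finds 82.3 kcal/mol, 0.4 kcal/mol away, inside the margin.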